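I start from the drawing: `Clc1ccc(/[CH:8]=[S+:9]/[O-:6])cc1.CS[C:7]#[C:2]C>>CS[C:7]1=[C:2](C)[C@H:8](c2ccc(Cl)cc2)[S:9][O:6]1`. C8 carries a hydrogen and a para-chlorophenyl group, and a double bond joins it to S9. S9 carries O6, and O6 holds the formal negative charge. On the alkyne, C7 bears a methylthio group and C2 bears a methyl group. Partner A is `[O-:6]/[S+:9]=[CH:8]/c1ccc(Cl)cc1`, which bears O6, C8 and S9, and partner B is `C[C:2]#[C:7]SC`, which bears C2 and C7. The step drawn here, read from left to right, is a 1,3-dipolar cycloaddition of a sulfine (a thiocarbonyl oxide) to an alkyne.

Two bonds have to form: C8-C2 and O6-C7. C8-S9 drops to a single bond. C2-C7 is a triple bond on the left and a double bond on the right. The ring of the product holds five atoms: O6, C7, C2, C8 and S9.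

Now I go to the saddle point. How long are the two new bonds there? The optimised structure has lengths of 2.06 Å for C8-C2 and 2.55 Å for O6-C7 at the transition state. The path ends with a C8-C2 distance of 1.52 Å at the product end of the path and an O6-C7 distance of 1.37 Å. Charges are IAO charges and bond orders are Wiberg bond orders in the IAO basis, at B3LYP-D3(BJ)/def2-SVP. Which new bond has come further? The bond order of C8-C2 at the transition state, 0.43, is larger than that of O6-C7, 0.17. C8-C2 stands at 43% of its change in bond order at the transition state, and O6-C7 stands at 17% of its change in bond order. Along the path C8-C2 changes before O6-C7. The path runs in one stage, and this is an early transition state.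

And the bonds drawn as multiple bonds? Here I have a bond order of 1.21 for C8-S9 at the transition state and a bond order of 2.27 for C2-C7.

Which pairing of frontier orbitals lies closer in energy? The gap from the HOMO of partner B to the LUMO of partner A at B3LYP-D3(BJ)/def2-SVP, 3.0 eV, is smaller than the gap from the HOMO of partner A to the LUMO of partner B at B3LYP-D3(BJ)/def2-SVP, 6.4 eV.

Now the energies. Unless something else is named, an energy here is an electronic energy at ωB97M-V/def2-TZVP on geometries from B3LYP-D3(BJ)/def2-SVP in the gas phase, and a barrier is counted from the complex of the two partners. How high is the climb? The calculation gives a 25.5 kcal/mol barrier in electronic energy above the complex of the two partners at ωB97M-V/def2-TZVP//B3LYP-D3(BJ)/def2-SVP in the gas phase. What does it cost to bend each partner into shape? The electronic distortion energy of partner B at B3LYP-D3(BJ)/def2-SVP in the gas phase, 12.9 kcal/mol, is larger than that of partner A, 11.6 kcal/mol. Where does the step end? For the whole step I get a -43.5 kcal/mol reaction energy in electronic energy between the minima at the two ends of the path at ωB97M-V/def2-TZVP//B3LYP-D3(BJ)/def2-SVP in the gas phase.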